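`N#Cc1ccc([C@@:3]23[CH:5]=[CH:6][C@@H:1]([CH:4]=[CH:7]2)[CH2:10][CH2:2]3)cc1`

The bonds that have to be broken are C3-C2 and C1-C10, and the labelled reaction carries them: `N#Cc1ccc([C@@:3]23[CH:5]=[CH:6][C@@H:1]([CH:4]=[CH:7]2)[CH2:10][CH2:2]3)cc1>>N#Cc1ccc(-[c:3]2[cH:5][cH:6][cH:1][cH:4][cH:7]2)cc1.[CH2:10]=[CH2:2]`. As drawn, from left to right, this step is a retro-Diels-Alder loss of an alkene from a bicyclooctadiene to an arene.

The reactant, `N#Cc1ccc([C@:3]23[CH:7]=[CH:4][C@H:1]([CH:6]=[CH:5]2)[CH2:10][CH2:2]3)cc1`, has a bicyclic frame with two bridgehead carbons, C3 and C1, joined by three two-carbon bridges. One bridge is the C5-C6 double bond, with C5 on C3 and C6 on C1. A further bridge is the C4-C7 double bond, with C7 on C3 and C4 on C1. The remaining bridge is saturated and consists of the methylene carbons C2 and C10, with C2 on C3 and C10 on C1. Bridgehead C3 carries no hydrogen: its fourth bond is to a para-cyanophenyl group, with the cyano group para to C3 on that benzene ring. Bridgehead C1 carries one hydrogen, and C5, C6, C4 and C7 carry one hydrogen each. All eight carbons of the bicyclic frame carry a labelled bond change, and the aryl group is the single substituent among them.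

C3-C2 and C1-C10 are the bonds that tie the saturated bridge to the bridgeheads, and both break. C10-C2 rises to a double bond, and that bridge becomes ethene, `C=C`. C3-C5, C3-C7, C6-C1 and C1-C4 gain double-bond character, while C5-C6 and C4-C7, double as drawn in the reactant, become ring bonds of the arene. The new ring in `N#Cc1ccc(-[c:3]2[cH:5][cH:6][cH:1][cH:4][cH:7]2)cc1` is the benzene ring of the six carbons C3, C5, C6, C1, C4 and C7, with the para-cyanophenyl group on C3 and a hydrogen on each of the other five.

In this class one molecule passes through the saddle point; level, geometries and harmonic frequencies: B3LYP-D3(BJ)/def2-SVP; an ideal gas, 298.15 K, 1 atm; barriers count from the reactant at its lowest located minimum. The Gibbs free energy of activation is the electronic barrier plus the changes in zero-point energy and thermal enthalpy, plus the entropy term, which is minus the temperature times the change in entropy. The barrier goes from 26.4 kcal/mol in electronic energy to 23.5 kcal/mol in free energy: by -2.9 kcal/mol. By itself the entropy term is -0.7 kcal/mol: on one molecule's way to the saddle point, translation and nearly all rotation stay as they were. 113 reactions counted for the class: a median correction of -3.0 kcal/mol, four in five between -3.4 kcal/mol and -2.7 kcal/mol; here it lies inside that range. What to try on a further reaction of the class: take off 3.0 kcal/mol, allow a margin of 0.4 kcal/mol; at least four cases in five stayed inside that. Here: 26.4 kcal/mol less 3.0 kcal/mol leaves 23.4 kcal/mol, against 23.5 kcal/mol computed: 0.1 kcal/mol apart, inside the margin.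

How often such an estimate holds was counted on some computed cases of the class; for further cases it may hold less often.

This step's electronic barrier is better taken from ωB97M-V/def2-TZVP, which on the same geometries gives 34.0 kcal/mol.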